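`CCC(=O)[N-:1][N+:8](C)=[CH2:7].C[Se][CH:6]=[CH2:9]>>CCC(=O)[N:1]1[N:8](C)[CH2:7][C@H:6]([Se]C)[CH2:9]1`

`CCC(=O)[N-:1][N+:8](C)=[CH2:7].CO[CH:6]=[CH2:9]>>CCC(=O)[N:1]1[N:8](C)[CH2:7][C@@H:6](OC)[CH2:9]1`

One class holds both reactions shown: taken from left to right as drawn, either one is a 1,3-dipolar cycloaddition of an azomethine imine to an alkene.

The single change between the two structures is the group on C6: methylseleno in the methylseleno member, methoxy in the methoxy member. The left-hand side of each reaction holds two separate molecules. One is the same azomethine imine in both members: N1 bears a propanoyl group and a formal negative charge, N8 bears a methyl group and a formal positive charge, and C7 is a methylene end double-bonded to N8. The other is an alkene, with C6 double-bonded to the methylene end C9. The right-hand side of each reaction is one neutral molecule with a five-membered ring. The ring atoms, in sequence, are N1, N8, C7, C6 and C9. C7-C6 and N1-C9 are new bonds of the right-hand side. C7-N8 drops to a single bond, and C6-C9 drops to a single bond. The formal charges on N1 and N8 are gone. The varied group sits directly on C6, an atom whose bonds change: on the left-hand side C6 is an alkene carbon, on the right-hand side a ring carbon bonded to C7 and C9.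

Lower means further towards the negative; at 1.0 kcal/mol or less apart, two reaction energies are too close to call; reactants and products keep their gas-phase structures, and the solvent model is applied to these in a single-point calculation; one definition serves both members: right-hand side less left-hand side, taken between the separate, relaxed molecules of the two sides; the reaction energies compared are electronic ones, from the single level B3LYP-D3(BJ)/def2-SVP.

In the gas phase the methylseleno member shows a reaction energy of -47.6 kcal/mol, the methoxy member one of -43.8 kcal/mol, so that the methylseleno member lies 3.8 kcal/mol lower.

In a conductor-like polarizable continuum model of acetonitrile the reaction energy of the methylseleno member is -44.2 kcal/mol and that of the methoxy member -41.0 kcal/mol; the two differ by 3.2 kcal/mol, with the methylseleno member the lower.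

On paper, the methoxy member's reaction forwards and the methylseleno member's backwards add up to an exchange, whose energy is the methoxy member's reaction energy less the methylseleno member's.

As the medium changes, the methylseleno member's reaction energy shifts by +3.4 kcal/mol, the methoxy member's by +2.8 kcal/mol; with its sign, the difference is +3.8 kcal/mol before and +3.2 kcal/mol after the change, 0.6 kcal/mol apart.

Within the class (288 counted pairs from 303 reactions), 0.8 kcal/mol is the median size of a difference's change, 5.5 kcal/mol that of a reaction energy's shift; in eight pairs out of ten the change is 1.6 kcal/mol or less; for the 200 pairs that can be ranked in the gas phase, the ranking in the conductor-like model of acetonitrile is the same in 165, reversed in 3 and too close to call in 32; this pair was itself counted for the class.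

For a pair of the class that was not counted, no correction is applied: the difference in the gas phase is taken over in the conductor-like model of acetonitrile, and eight times out of ten that misses by 1.6 kcal/mol or less; the lower member stays the lower in 165 of 200 pairs that can be ranked; for a single reaction energy the median shift is 5.5 kcal/mol: at least twice a difference's 0.8 kcal/mol; the 1.6 kcal/mol reflects how the differences scatter, not how accurate the continuum model is.

Carried over unchanged, this pair's difference would be off by 0.6 kcal/mol, within the 1.6 kcal/mol allowed; the methylseleno member stays the lower member, in the gas phase and in the conductor-like model of acetonitrile.

How often such an estimate holds was counted on some computed cases of the class; for further cases it may hold less often.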